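The first thought on seeing these structures would be that the carbonyl group should make a poor reaction site. The step as drawn is `C/[CH:9]=[CH:6]/[CH:3]=[CH:4]/C.c1cc(C[CH:1]=[O:5])co1>>C[C@@H:9]1[CH:6]=[CH:3][C@H:4](C)[O:5][C@@H:1]1Cc1ccoc1`. The step drawn here, read from left to right, is a hetero-Diels-Alder reaction of a diene with a heterodienophile. Partner A is `C/[CH:9]=[CH:6]/[CH:3]=[CH:4]/C`, which bears C3, C4, C6 and C9, and partner B is `[O:5]=[CH:1]Cc1ccoc1`, which bears C1 and O5.

Start with the drawing. Partner A is an open chain of four carbons, C9, C6, C3 and C4, with a methyl group on each end and double bonds at C9-C6 and C3-C4. Partner B has its double bond between C1 and O5, and a methylene group links C1 to a furan ring. Two bonds form: C9-C1 closes one side and C4-O5 closes the other. The product therefore holds a six-membered ring made of C9, C6, C3, C4, O5 and C1. In the same step C6-C3 rises to a double bond, while C9-C6, C3-C4 and C1-O5 each drop to a single bond. The furan ring is drawn alike on both sides, and every atom of both partners ends up in the one product.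

The forecaster reasoned that partner B had no activating group on it. It judged that the methylene would insulate the furan ring from the carbonyl. The methyl groups on partner A should add only a little electron richness. With two such plain molecules and no catalyst, the forecaster guessed a figure for the barrier from that poor pairing alone.

For the geometry, the forecaster reasoned that C1 would be the electrophilic end and C9 the nucleophilic one. It thought the oxygen would be the less reactive end, with a longer forming distance at C4-O5 than at C9-C1. The forecaster argued that a high barrier and a mildly exothermic reaction would put the transition state near the middle of the path.

Now the energy. Unless something else is named, an energy here is an electronic energy at ωB97M-V/def2-TZVP on geometries from B3LYP-D3(BJ)/def2-SVP in the gas phase and a barrier is counted from the separated molecules. On the orbital side, the calculation places the HOMO of partner A at -5.9 eV at B3LYP-D3(BJ)/def2-SVP and the LUMO of partner B at -0.9 eV at B3LYP-D3(BJ)/def2-SVP. The gap from the HOMO of partner B to the LUMO of partner A at B3LYP-D3(BJ)/def2-SVP, 5.7 eV, is larger than the gap from the HOMO of partner A to the LUMO of partner B at B3LYP-D3(BJ)/def2-SVP, 5.0 eV.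

Next comes the cost of reshaping the two molecules for the encounter. The 28.5 kcal/mol of electronic energy to distort partner A, the 17.7 kcal/mol of electronic energy to distort partner B and the electronic interaction energy of -29.7 kcal/mol between them add up to the barrier of 16.5 kcal/mol in electronic energy above the separated molecules at B3LYP-D3(BJ)/def2-SVP in the gas phase. The electronic distortion energy of partner B at B3LYP-D3(BJ)/def2-SVP in the gas phase, 17.7 kcal/mol, is smaller than that of partner A, 28.5 kcal/mol.

The climb that counts for this step comes to a barrier of 21.6 kcal/mol at ωB97M-V/def2-TZVP//B3LYP-D3(BJ)/def2-SVP in the gas phase, in electronic energy, above the separated molecules. The blind forecast of 33.0 kcal/mol for the barrier in electronic energy above the separated molecules at ωB97M-V/def2-TZVP//B3LYP-D3(BJ)/def2-SVP in the gas phase turned out 11.4 kcal/mol too high. For the step as a whole, the computed balance is a -28.0 kcal/mol reaction energy at ωB97M-V/def2-TZVP//B3LYP-D3(BJ)/def2-SVP in the gas phase, in electronic energy, between the separate, relaxed molecules of the two sides.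

Then the geometry, one new bond at a time. Take the carbon-carbon bond: the optimised structures have C9-C1 measuring 1.55 Å at the product end of the path and C9-C1 measuring 2.01 Å at the transition state. The forecast of 2.05 Å for C9-C1 turned out 0.04 Å too long, which counts as a hit. On the oxygen side the same structures have C4-O5 measuring 1.43 Å at the product end of the path and C4-O5 measuring 2.05 Å at the transition state. The forecast of 2.25 Å for C4-O5 turned out 0.20 Å too long.

Lengths are one measure of a bond, and its electron count is another. By bond order is meant the Wiberg bond order in the IAO basis, by charge the IAO charge, at B3LYP-D3(BJ)/def2-SVP. The two new bonds stand at a bond order of 0.50 for C9-C1 at the transition state and a bond order of 0.33 for C4-O5. The chain of partner A has a bond order of 1.45 for C6-C3, a bond order of 1.35 for C9-C6 and a bond order of 1.43 for C3-C4. The carbonyl of partner B has a bond order of 1.41 for C1-O5.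

Charge moves between the molecules as well: partner A has given up 0.25 e of charge at the transition state, and partner B has taken up 0.25 e of charge at the transition state. At the chain end that meets the oxygen, the calculation has a charge of -0.11 e on C4 at the reactant end of the path and a charge of 0.04 e on C4 at the transition state. The oxygen itself has a charge of -0.39 e on O5 at the reactant end of the path and a charge of -0.48 e on O5 at the transition state.

How far have the two new bonds come? C9-C1 has covered 51% of the way to its product bond order, and C4-O5 has covered 36% of the way to its product bond order. On average the two forming bonds stand at 43% of their change in bond order, with a synchronicity of 0.82 at the transition state. The blind forecast that the transition state would be central holds: the saddle point is central.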